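Notes for later, one change on an azide cycloaddition. On the alkene `[CH2:2]=[C:1](C)OCC`, C1 carries a methyl group and an ethoxy group, and C2 is a bare methylene end. On the alkene `[CH2:2]=[C:1](C)C1CC1`, C1 carries the same methyl group and a cyclopropyl ring, and C2 is again a methylene end. The azide `COC[N:7]=[N+:8]=[N-:9]` is the same in both, with a methoxymethyl group on N7 and N9 at the terminal position. Drawn out, the two reactions are `COC[N:7]=[N+:8]=[N-:9].CCO[C:1](C)=[CH2:2]>>CCO[C@@:1]1(C)[N:9]=[N:8][N:7](COC)[CH2:2]1` and `COC[N:7]=[N+:8]=[N-:9].C[C:1](C1CC1)=[CH2:2]>>COC[N:7]1[N:8]=[N:9][C@:1](C)(C2CC2)[CH2:2]1`. Two bonds form, N7-C2 and N9-C1, and they close a five-membered ring of C1, C2, N7, N8 and N9. C2-C1 drops to a single bond, N7-N8 drops to a single bond too, and the ring keeps a double bond between N8 and N9. The varied group therefore sits directly on an atom that gains a bond.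

From the structures the forecaster reasoned that the oxygen lone pair of the ethoxy group would raise the occupied orbital of the alkene. The forecaster thought the cyclopropyl ring a much weaker donor through its bent bonds. It concluded that the electronic effect would dominate. The ethoxy member was expected to have the smaller orbital gap with the azide and the lower barrier. The cyclopropyl member should behave like an ordinary hydrocarbon alkene, with the higher barrier. The forecaster guessed a definite size for the gap between the two barriers as well.

Unless something else is named, barriers are counted from the separated molecules and given in electronic energy, in the gas phase, at ωB97M-V/def2-TZVP//B3LYP-D3(BJ)/def2-SVP. The blind forecast that the ethoxy member would have the lower barrier does not hold: the barrier in electronic energy above the separated molecules at ωB97M-V/def2-TZVP//B3LYP-D3(BJ)/def2-SVP in the gas phase for the cyclopropyl member, 21.5 kcal/mol, is lower than that for the ethoxy member, 27.8 kcal/mol. Put as one difference, the barrier in electronic energy above the separated molecules at ωB97M-V/def2-TZVP//B3LYP-D3(BJ)/def2-SVP in the gas phase of the ethoxy member lies 6.3 kcal/mol above that of the cyclopropyl member. On the size of that difference, the blind forecast of 3.0 kcal/mol for the gap by which the ethoxy member would lie below the other, both barriers taken in electronic energy above the separated molecules at ωB97M-V/def2-TZVP//B3LYP-D3(BJ)/def2-SVP in the gas phase, came out 9.3 kcal/mol too large.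

Now the transition states. C1 carries the varied group, and N9-C1 is the bond to ask about next, beside N7-C2. N7-C2 at the transition state of the ethoxy member, 2.12 Å, is shorter than N9-C1, 2.18 Å. Turning to the cyclopropyl member, N7-C2 at the transition state of the cyclopropyl member, 2.14 Å, and N9-C1, 2.16 Å, are about the same.

A note on terms before setting the two side by side: by bond order is meant the Wiberg bond order in the IAO basis, at B3LYP-D3(BJ)/def2-SVP. Across the pair, the two members are about the same in the N7-C2 distance, the N9-C1 distance, the mean share of their change in bond order that the two forming bonds have made and the synchronicity, all at the transition state. On position along the path, the transition state is early in both members.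

At the product end, with the five-membered ring closed, the reaction energy in electronic energy between the separate, relaxed molecules of the two sides at ωB97M-V/def2-TZVP//B3LYP-D3(BJ)/def2-SVP in the gas phase for the ethoxy member, -30.2 kcal/mol, is higher than that for the cyclopropyl member, -34.3 kcal/mol. Also worth keeping for comparison: the barrier in electronic energy above the separated molecules at B3LYP-D3(BJ)/def2-SVP in the gas phase for the ethoxy member, 19.5 kcal/mol, is higher than that for the cyclopropyl member, 14.9 kcal/mol.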